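On seeing the structures, the forecaster thought of a ring of six reacting atoms in which a hydrogen and a saturated alkyl carbon change partners.

What do the drawings show? The reactants are the imine `[H]/[N:9]=[C:7](/C)CC` and the amine `C[CH2:6][CH2:3][NH2:8]`. The products are `[NH:8]=[CH2:3]` and `CC[C:7](C)([NH2:9])[CH2:6]C`. Between the two sides C6-C7 forms and H8-N9 forms, while C3-C6 breaks and N8-H8 breaks. Drawn as they are, C3-N8 rises to a double bond and C7-N9 drops to a single bond.

How high would the barrier be? The forecaster reasoned that C6 would have to be partly bonded to both C3 and C7 at the saddle point, with no pi system at the migrating carbon to help. It expected this to make the step very costly. The forecaster judged C7 to be only weakly electrophilic, and it expected this to add to the cost. It thought that attraction between the two reactants should take a small amount off again.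

How long would the changing bonds be? The forecaster thought that the hydrogen transfer between the two nitrogen atoms should be the easy part and the carbon transfer the hard part. It expected the hydrogen to be only moderately stretched from N8. For C6-C7 it expected a long contact, because it thought that alkyl transfers would have open transition states.

Where would the saddle point stand between the two sides? The forecaster assumed that the two sides would differ little in energy and that both carbon bonds should be about evenly divided between made and unmade. It concluded that the transition state would be central.

The energies are electronic energies at B3LYP-D3/TZVP in the gas phase, each side as the set optimised it, each molecule on its own: the energies and the saddle point come from the RGD1 data set, which assigned the saddle point to this reaction with a trained classifier and reports no path followed from it at a DFT level. Ours are the bond orders (Wiberg, IAO basis) and the IAO charges, at B3LYP-D3(BJ)/def2-SVP on the set's geometries.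

What does the forming carbon-carbon contact look like? The optimised saddle point has a C6-C7 distance of 2.74 Å at the transition state, with a bond order of 0.26 for C6-C7. On this length, the forecast of 2.25 Å for C6-C7 is 0.49 Å shorter than the calculated value.

And the hydrogen? The same structure shows an N8-H8 distance of 1.65 Å and an H8-N9 distance of 1.07 Å. The forecast of 1.15 Å for N8-H8 is 0.50 Å shorter than the calculated value. In bond orders, the bond order of H8-N9 at the transition state, 0.70, is larger than that of C6-C7, 0.26.

What of the carbon-carbon bond that breaks? The calculation finds a C3-C6 distance of 2.32 Å at the transition state, and the bond order of N8-H8 at the transition state, 0.20, is smaller than that of C3-C6, 0.36.

How do the energies come out? The two sides are separated by a reaction energy of 8.1 kcal/mol. At this level, with each molecule on its own, that gap is larger than the forecaster assumed. For the way back there is a reverse barrier of 65.7 kcal/mol above the separate products. In the forward direction the saddle point stands for a 73.8 kcal/mol barrier above the separate reactants. Here the blind forecast of 82.0 kcal/mol for the barrier lies 8.2 kcal/mol over the calculated value.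

How far has each bond come? For the two forming bonds: C6-C7 has made 27% of its change in bond order at the transition state, and H8-N9 has made 75% of its change in bond order. For the two breaking bonds: C3-C6 has made 64% of its change in bond order, and N8-H8 has made 79% of its change in bond order. Both carbon bonds, C6-C7 especially, thus lie nearer to unmade than the forecaster assumed. On average the four forming and breaking bonds stand at 61% of their change in bond order. As to the position of the saddle point, the blind forecast that the transition state would be central does not hold: this is a late transition state. A second calculation, at the more reliable ωB97M-V/def2-TZVP//B3LYP-D3(BJ)/def2-SVP and with each molecule at its lowest located minimum, gives this step a forward barrier of 82.6 kcal/mol.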